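I start with the small ring of the transition state. At the saddle point two of the reacting atoms form a ring of three atoms with the bridging oxygen. Now I read the structures to see where that comes from.

The reactant is `N[c:5]1[n:8][c:2](O)o[cH:7]1`. It is a five-membered ring. I walk round it: C5, N8, C2, the ring oxygen, C7, and back to C5. C5 carries the amino group. C2 carries the hydroxyl group. C7 carries a hydrogen.

The product is `N[C:5]1=[N:8][C:2]2(O)O[CH:7]21`. What is new? C2-C7 forms. C2 and C7 were both already joined to the ring oxygen, so the new bond closes a small ring of C2, C7 and that oxygen. The old ring is cut across. On its other side a four-membered ring remains, made of C5, N8, C2 and C7.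

I go through the other bonds. In the product C5-N8 is drawn as a double bond. C5-C7 drops to a single bond. C2-N8 drops to a single bond. Nothing breaks. One bond forms. I commit to that picture: a single step, one new carbon-carbon bond, a bicyclic product.

Now the questions. How high is the climb to this saddle point? And how does the number depend on the level that is asked? First I fix the convention: barriers are counted from the minimum at the reactant end of the path; unless something else is named they are given in electronic energy, in the gas phase, at B3LYP-D3(BJ)/def2-SVP.

The geometries stay as they are, and every other level is a single point on them. For this ring closure, with the saddle point and the minima on both sides kept as optimised at B3LYP-D3(BJ)/def2-SVP, the barrier in electronic energy above the minimum at the reactant end of the path in the gas phase comes to 76.9 kcal/mol at B3LYP-D3(BJ)/def2-SVP, 76.6 kcal/mol at B3LYP/def2-SVP and 73.2 kcal/mol at ωB97M-V/def2-TZVP.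

Next the energy of the step itself, again starting with the geometry's own level. I find a reaction energy in electronic energy between the minima at the two ends of the path at B3LYP-D3(BJ)/def2-SVP in the gas phase that comes to 64.3 kcal/mol. Next comes a reaction energy in electronic energy between the minima at the two ends of the path at B3LYP/def2-SVP//B3LYP-D3(BJ)/def2-SVP in the gas phase that comes to 63.9 kcal/mol. The third level yields a reaction energy in electronic energy between the minima at the two ends of the path at ωB97M-V/def2-TZVP//B3LYP-D3(BJ)/def2-SVP in the gas phase that comes to 59.3 kcal/mol.

Now the shifts of the barrier against the geometry's own level, in the same order. Going from B3LYP-D3(BJ)/def2-SVP to B3LYP/def2-SVP//B3LYP-D3(BJ)/def2-SVP, in electronic energy in the gas phase, moves the barrier, counted from the minimum at the reactant end of the path, by 0.3 kcal/mol, which counts as about the same. Going from B3LYP-D3(BJ)/def2-SVP to ωB97M-V/def2-TZVP//B3LYP-D3(BJ)/def2-SVP, in electronic energy in the gas phase, lowers the barrier, counted from the minimum at the reactant end of the path, by 3.7 kcal/mol.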